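`C[c:11]1[n:8][n:7][cH:6][n:9][n:3]1.C[C:2]#[C:10]Br`

A methyl group sits on C11 of the ring and a hydrogen on C6, while the alkyne carries a methyl group on C2 and a bromine on C10, in the step as drawn: `C[c:11]1[n:8][n:7][cH:6][n:9][n:3]1.C[C:2]#[C:10]Br>>C[C@@:11]12[N:8]=[N:7][C@@H:6]([N:9]=[N:3]1)[C:10](Br)=[C:2]2C`. The step drawn here, read from left to right, is a Diels-Alder reaction of an azine with an alkyne. The azine on the left, `C[c:11]1[n:8][n:7][cH:6][n:9][n:3]1`, is a six-membered ring of four nitrogens and two carbons, with C11 and C6 opposite each other. Its partner, `C[C:2]#[C:10]Br`, is an open chain whose triple bond joins C2 and C10. On the right stands one molecule, `C[C:2]1=[C:10](Br)[C@H:6]2[N:7]=[N:8][C@:11]1(C)[N:3]=[N:9]2`, a bicycle with C11 and C6 as its bridgeheads and three two-atom bridges between them, made up of N8-N7, N3-N9 and C2-C10. Every ring of this bicycle has six members. Two bonds form: C11-C2 and C6-C10. Each joins a ring carbon to an alkyne carbon, the methyl-bearing C11 to the methyl-bearing C2 and the hydrogen-bearing C6 to the bromine-bearing C10. No bond breaks in the drawing, and every atom of the two molecules stands in the product. C2-C10 drops from a triple to a double bond. In the old ring, C11-N3, C11-N8, N9-C6 and N7-C6 drop to single bonds, while N3-N9 and N8-N7 rise to double bonds. Both bridgeheads carry a stereo mark in the product as drawn. Everything here is at B3LYP-D3(BJ)/def2-SVP in the gas phase, the geometries and harmonic frequencies too; both reaction energies are differences between the separate, relaxed molecules of the two sides, product side less reactant side; throughout this class two molecules become one. A correction of +3.1 kcal/mol leads from this step's reaction energy of -43.0 kcal/mol in electronic energy to -39.9 kcal/mol with zero-point energy. The correction is a change in zero-point energy, the energy that every vibration keeps even at absolute zero: two molecules end as one, so free motion has turned into further vibrations, and the product side holds more zero-point energy. For the 30,156 computed steps of whatever class in which two molecules become one, the largest with 28 non-hydrogen atoms, the middle one of the corrections is +4.5 kcal/mol; four in five stay between +3.4 kcal/mol and +5.6 kcal/mol; without a class to go by, the rule by the count of molecules gives the estimate: the electronic reaction energy plus 4.5 kcal/mol, with a margin of 1.1 kcal/mol. That margin comes from the classes counted, most of them cycloadditions, and holds less often outside them. For the 182 steps counted in this class alone the correction has a median of +3.5 kcal/mol and spans +3.0 kcal/mol to +3.9 kcal/mol in four cases of five; this step lies inside that range. Knowing the class sharpens the estimate: add 3.5 kcal/mol to the electronic reaction energy of a further step to reach the one with zero-point energy, margin 0.5 kcal/mol, and at least four in five of the counted corrections lie that near the median; what the margin covers is the correction's spread, not the error of a reaction energy. Worked on this step, the rule by the count of molecules gives -38.5 kcal/mol; the calculation has -39.9 kcal/mol; the two lie 1.4 kcal/mol apart, outside the count's margin of 1.1 kcal/mol. The class's rule yields -43.0 kcal/mol plus 3.5 kcal/mol, that is -39.5 kcal/mol, and leaves 0.4 kcal/mol to the computed -39.9 kcal/mol: inside the class's margin of 0.5 kcal/mol; here the class's rule comes nearer.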